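`COC[C@H:6](C)[OH:1].COC[N:9]=[CH2:4]`

Both reactions start from a secondary alcohol whose carbon C6 bears a methyl group, H6 and O1, with H1 on O1. The fourth substituent of C6 is the variable: the methoxymethyl member, `COC[C@H](C)O`, has a chain attached through a methylene carbon that carries the ether oxygen, and the 3-furyl member, `C[C@H](O)c1ccoc1`, has a five-membered ring with one oxygen, attached directly through a ring carbon. Both alcohols meet the same partner, `[CH2:4]=[N:9]COC`, with a methylene end at C4 and a methoxymethyl group on N9. For the methoxymethyl member the reaction is drawn as `COC[C@H:6](C)[OH:1].COC[N:9]=[CH2:4]>>COC[C:6](C)=[O:1].COC[NH:9][CH3:4]`. H6 moves from C6 to C4, and H1 moves from O1 to N9. H6-C4 and H1-N9 form, H6-C6 and O1-H1 break, C6-O1 rises to a double bond and C4-N9 drops to a single bond. The varied group thus sits on an atom that loses a bond.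

The forecaster reasoned that C6 would carry a partial positive charge as it parts with H6. It reasoned that a ring directly on C6 should delocalize that charge. The forecaster expected the conjugation of the product ketone to be felt partly at the transition state. The methoxymethyl group was thought to offer no conjugation. Its ether oxygen should slightly destabilize a positive charge at C6 through one saturated carbon. The forecaster argued that the free methoxymethyl alcohol could hold H1 in an internal contact with the ether oxygen. That contact would have to be given up when H1 turns toward N9. The forecaster concluded that the 3-furyl member would have the lower barrier and guessed a size for the gap.

Unless the sentence names something else, read every energy as electronic energy at ωB97M-V/def2-TZVP on geometries from B3LYP-D3(BJ)/def2-SVP in the gas phase and every barrier as measured from the separated molecules. As to the ranking of the two members, the blind forecast that the 3-furyl member would have the lower barrier holds: the barrier in electronic energy above the separated molecules at ωB97M-V/def2-TZVP//B3LYP-D3(BJ)/def2-SVP in the gas phase for the 3-furyl member, 26.4 kcal/mol, is lower than that for the methoxymethyl member, 29.2 kcal/mol. The blind forecast of 3.0 kcal/mol for the gap by which the 3-furyl member would lie below the other, both barriers taken in electronic energy above the separated molecules at ωB97M-V/def2-TZVP//B3LYP-D3(BJ)/def2-SVP in the gas phase, came out 0.2 kcal/mol too large, which counts as a hit. In the calculation, the barrier in electronic energy above the separated molecules at ωB97M-V/def2-TZVP//B3LYP-D3(BJ)/def2-SVP in the gas phase of the methoxymethyl member lies 2.8 kcal/mol above that of the 3-furyl member.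

By bond order is meant the Wiberg bond order in the IAO basis, by charge the IAO charge, at B3LYP-D3(BJ)/def2-SVP. The transition state is central in both members. The varied group stands on C6. The next bond to ask about is H6-C6. The optimised structures have H6-C6 at 1.25 Å at the transition state of the methoxymethyl member and H6-C6 at 1.28 Å at the transition state of the 3-furyl member. Around H6, H6-C6 and H6-C4 are about equally far along at the transition state of the 3-furyl member, and at the transition state of the methoxymethyl member, H6-C6 and H6-C4 are about equally far along. The bond from O1 to H1 comes next: O1-H1 at the transition state of the methoxymethyl member, 1.29 Å, is longer than that bond at the transition state of the 3-furyl member, 1.25 Å. Around H1, O1-H1 and H1-N9 are about equally far along at the transition state of the 3-furyl member, and at the transition state of the methoxymethyl member, O1-H1 and H1-N9 are about equally far along. Between the two hydrogens, at the transition state of the methoxymethyl member, O1-H1 is further along than H6-C6, and at the transition state of the methoxymethyl member, H6-C6 is less advanced than H1-N9. The two members are about the same in the H6-C4 distance, the H1-N9 distance, the charge on H6, the charge on C6, the charge on O1, the charge on H1, the charge on C4 and the charge on N9, all at the transition state. Where the step ends, the reaction energy in electronic energy between the separate, relaxed molecules of the two sides at ωB97M-V/def2-TZVP//B3LYP-D3(BJ)/def2-SVP in the gas phase for the methoxymethyl member, -10.7 kcal/mol, is higher than that for the 3-furyl member, -15.7 kcal/mol. The barrier in electronic energy above the separated molecules at B3LYP-D3(BJ)/def2-SVP in the gas phase for the methoxymethyl member, 17.7 kcal/mol, is higher than that for the 3-furyl member, 15.9 kcal/mol.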